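I start with what sits on the reacting atoms in `[CH2:9]=[N+:2]=[N-:3].CC(C)N(C)[C:7]#[N:5]>>CC(C)N(C)[C:7]1=[N:5][N:3]=[N:2][CH2:9]1`. As drawn, from left to right, this step is a 1,3-dipolar cycloaddition of a diazo compound to a nitrile.

The diazo compound `[CH2:9]=[N+:2]=[N-:3]` carries no substituent at all: C9 is a methylene end with two hydrogens. C9 is double-bonded to N2, which bears the formal positive charge, and N2 is double-bonded to the end atom N3, which bears the formal negative charge. Neither nitrogen carries any other group. The nitrile `CC(C)N(C)[C:7]#[N:5]` has its triple bond between C7 and N5. N5 is the end of the molecule and bears nothing further. C7 carries an amino nitrogen, and that nitrogen in turn bears a methyl group and an isopropyl group, with no hydrogen of its own. This amino group stays attached to C7 on both sides of the arrow, and none of its bonds changes as drawn.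

Each partner brings one carbon and one nitrogen to the new bonds. Two bonds form: C9-C7 joins the two carbons, and N3-N5 joins the two nitrogens. C9-N2 drops to a single bond, and C7-N5 drops to a double bond. At the transition state the reacting atoms form a ring of five atoms.

The product `CC(C)N(C)[C:7]1=[N:5][N:3]=[N:2][CH2:9]1` holds a five-membered ring of C7, N5, N3, N2 and C9, with no formal charge left on N2 or N3. C7 now bears the amino group and a double bond to N5, and C9 is a ring methylene that keeps both its hydrogens and stands between C7 and N2.

On geometries from B3LYP-D3(BJ)/def2-SVP throughout: electronic energies in the gas phase, with barriers from the separated molecules. At B3LYP-D3(BJ)/def2-SVP this step's barrier is 18.7 kcal/mol, at B3LYP-D3(BJ)/def2-TZVP 21.4 kcal/mol: a move by +2.7 kcal/mol. In its class, 44 steps computed alike, the same change comes to +3.0 kcal/mol in the median and to between +2.3 kcal/mol and +5.6 kcal/mol in eight of ten: this step lies inside that span. For a next step of this class computed alike: add the class's median to the barrier at B3LYP-D3(BJ)/def2-SVP and allow for 2.6 kcal/mol: in eight of ten or more of these steps the sum lay that near the barrier at B3LYP-D3(BJ)/def2-TZVP. This step's own sum, 21.7 kcal/mol, misses its barrier at B3LYP-D3(BJ)/def2-TZVP by 0.3 kcal/mol: within the allowance; without the median added the miss is 2.7 kcal/mol; this step is one of the 44 steps counted.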